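`C[C:5]#[N+:1][O-:4].c1ccc([C:9](c2ccccc2)=[S:3])cc1>>C[C:5]1=[N:1][O:4][C:9](c2ccccc2)(c2ccccc2)[S:3]1`

`C[C:5]#[N+:1][O-:4].O=[N+]([O-])c1ccc([C:9](c2ccccc2)=[S:3])cc1>>C[C:5]1=[N:1][O:4][C@@:9](c2ccccc2)(c2ccc([N+](=O)[O-])cc2)[S:3]1`

One class holds both reactions shown: taken from left to right as drawn, either one is a 1,3-dipolar cycloaddition of a nitrile oxide to a thiocarbonyl group.

The hydrogen member and the nitro member share their nitrile oxide: a methyl group on C5, C5 triply bonded to N1, and N1 bonded to O4, with a formal positive charge on N1 and a formal negative charge on O4. They also share the thiocarbonyl unit of the second molecule on the left-hand side, C9 doubly bonded to S3, with two six-membered carbon rings on C9. Each right-hand side is a single molecule, built on a five-membered ring that runs C5, N1, O4, C9, S3, and the formal charges on N1 and O4 are gone.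

The right-hand side has two bonds that the left-hand side has not: C5-S3 forms, and O4-C9 forms. S3-C9 drops to a single bond. C5-N1 is drawn triple on the left-hand side and double on the right-hand side.

The one changed group is the nitro group. In the hydrogen member, both rings on C9 are plain phenyl rings. In the nitro member, one ring bears the nitro group at its para position, on the ring carbon opposite the one bonded to C9. On both sides of the reaction, the group therefore stands further off: neither on an atom whose bonds change nor next to one.

Which member has the lower, that is the more negative, reaction energy is said only for differences above 1.0 kcal/mol; for both members the reaction energy is taken between the separate, relaxed molecules of the two sides, right-hand side less left-hand side; structures are not part of the comparison: reactants and products are the gas-phase ones in both media; the reaction energies compared are electronic ones, from the single level B3LYP-D3(BJ)/def2-SVP. In the gas phase, -33.6 kcal/mol is computed as the reaction energy of the hydrogen member, -34.4 kcal/mol as that of the nitro member: too close to call, the difference being 0.8 kcal/mol. For the reaction energy in a conductor-like polarizable continuum model of acetonitrile the calculation returns -30.6 kcal/mol for the hydrogen member and -31.7 kcal/mol for the nitro member; the nitro member's reaction energy is the lower of the two, by 1.1 kcal/mol. Run the nitro member's reaction forwards and the hydrogen member's backwards, on paper: the energy of that exchange is the nitro member's reaction energy less the hydrogen member's. From the gas phase to the conductor-like model of acetonitrile, +3.0 kcal/mol is the shift of the hydrogen member's reaction energy and +2.7 kcal/mol that of the nitro member's: the difference goes from -0.8 kcal/mol to -1.1 kcal/mol, a change of 0.3 kcal/mol. Within the class (83 counted pairs from 59 reactions), the median sizes are 2.1 kcal/mol for the shift of a reaction energy and 0.2 kcal/mol for the change of a difference; in eight pairs out of ten the change stays at 0.9 kcal/mol or less; for the 55 pairs that can be ranked in the gas phase, the ranking in the conductor-like model of acetonitrile is the same in 53, reversed in none and too close to call in 2; this pair is one of the pairs counted for the class. If a pair is a new one of this class, estimate the difference in the conductor-like model of acetonitrile by the one in the gas phase; eight times out of ten the two lie within 0.9 kcal/mol; of the 55 ranked pairs the ranking survives in 53; one reaction energy alone shifts by 2.1 kcal/mol in the median, at least double the 0.2 kcal/mol of a difference; the 0.9 kcal/mol reflects how the differences scatter, not how accurate the continuum model is. The rule, applied to this pair, misses by 0.3 kcal/mol, within the 0.9 kcal/mol allowed; and a ranking is possible in the conductor-like model of acetonitrile (the nitro member lower) but not in the gas phase.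

How often such an estimate holds was counted on some computed cases of the class; for further cases it may hold less often.

With the geometries unchanged, a better level, ωB97M-V/def2-TZVP, gives gas-phase reaction energies of -42.4 kcal/mol for the hydrogen member and -43.2 kcal/mol for the nitro member.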